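Let us start with what the forecaster could see, and what not. On the board it had the two drawn molecules, the product, the list of bonds that change and the question; of the calculation it had nothing. To fix the names: partner A is `[CH2:2]=[CH:3][C:9](=[O:1])C1CC1`, which bears O1, C2, C3 and C9, and partner B is `[CH:7]1=[CH:8]C1`, which bears C7 and C8. In the drawing, C2-C8 forms and O1-C7 forms, so a new ring closes between the two molecules. Inside partner A, C2-C3 drops to a single bond, C9-O1 drops to a single bond, and C3-C9 rises to a double bond. In partner B, C8-C7 drops to a single bond, and the three-membered ring stays in the product, joined to the new ring along that bond. The reacting atoms make a ring of six at the saddle point, and the arrangement is exo.

Now the reasoning from the structures alone. The forecaster reasoned that the alkene in the small ring would be an unusually willing partner. It reasoned that turning this alkene into a saturated three-membered ring should release a great deal of energy. From that release the forecaster inferred that the transition state would come early, with both new bonds still long. On the two lengths, the forecaster argued that the carbon end of partner A would be the softer terminus and should bond more readily. It thought the oxygen end would be the poorer partner for the filled alkene orbital, so the carbon-oxygen contact was expected to be the longer of the two. For the barrier, the forecaster judged that a reactive alkene and an early saddle point should keep the climb low.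

We turn to the optimised saddle point, and we go bond by bond. For the carbon-carbon contact the geometry shows a C2-C8 distance of 2.14 Å at the transition state. The forecast of 2.15 Å for C2-C8 came out 0.01 Å too long, which counts as a hit. For comparison, the same pair of atoms ends at a C2-C8 distance of 1.52 Å at the product end of the path. The contact to oxygen comes next, and the structure has an O1-C7 distance of 2.23 Å at the transition state. On this second length, the forecast of 2.40 Å for O1-C7 came out 0.17 Å too long. This bond settles at an O1-C7 distance of 1.40 Å at the product end of the path.

How far along is the bonding itself at that point? A word on definitions: the charges are IAO charges and the bond orders are of Wiberg's kind, in the IAO basis, at B3LYP-D3(BJ)/def2-SVP. Between the two partners we find a bond order of 0.36 for C2-C8 at the transition state and a bond order of 0.22 for O1-C7. Expressed as progress, on average the two forming bonds stand at 29% of their change in bond order. As to where the saddle point sits on the path, the blind forecast that the transition state would be early holds: the saddle point is early. We can also note that the path runs in one stage.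

That leaves the energies, and we need a convention: energies are given in electronic energy at ωB97M-V/def2-TZVP//B3LYP-D3(BJ)/def2-SVP in the gas phase, unless something else is named, and a barrier is counted from the separated molecules. Across the whole reaction the calculation gives a -52.6 kcal/mol reaction energy in electronic energy between the separate, relaxed molecules of the two sides at ωB97M-V/def2-TZVP//B3LYP-D3(BJ)/def2-SVP in the gas phase. At the level of the geometry we can split the climb into parts: the 10.4 kcal/mol of electronic energy to distort partner A, the 7.7 kcal/mol of electronic energy to distort partner B and the electronic interaction energy of -8.4 kcal/mol between them add up to the barrier of 9.7 kcal/mol in electronic energy above the separated molecules at B3LYP-D3(BJ)/def2-SVP in the gas phase. With the single-point energies the saddle point stands at a barrier of 16.3 kcal/mol in electronic energy above the separated molecules at ωB97M-V/def2-TZVP//B3LYP-D3(BJ)/def2-SVP in the gas phase. And for the height of the climb, the blind forecast of 16.0 kcal/mol for the barrier in electronic energy above the separated molecules at ωB97M-V/def2-TZVP//B3LYP-D3(BJ)/def2-SVP in the gas phase came out 0.3 kcal/mol too low, which counts as a hit.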